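`Cc1cccc2c1nc1SC[C@@H]3C([O:4][c:9]4c([C@@H]3c1c2)c(C)[n:7][n:3]4-[c:5]1[cH:8]ccc[c:2]1[Cl:1])(C)C`

I start at the methyl on the outer benzene ring. I step across the fused pyridine ring to the carbon bearing sulfur. Sulfur sits in a six-membered ring, and that ring shares a bond with a pyran ring. The pyran ring holds O4 and a carbon with its own pair of methyls. It shares C9 and the neighbouring carbon with a pyrazole ring. That pyrazole ring carries a methyl beside N7. From N3 a single bond runs to C5 of an aryl ring. That bond is my axis. No bond forms or breaks: this is a turn about the bond linking two aromatic rings, through the flat form. Around N3-C5, C9 belongs to a fused ring, N7 is bare, C2 bears a chlorine and C8 bears a hydrogen. The origin of structures and energies is OrbMol v2, which is a neural network potential.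

The forecaster read the flat form as the kinder of the two, since chlorine passed the bare N7 and H8 passed the oxygen side, which kept the chlorine away from O4. The five-membered ring splayed its substituents outward, and the forecaster took that as further relief. Chlorine against the N7 lone pair still seemed a real repulsion, both steric and electrostatic, offset only in part by a mildly attractive contact of H8 with O4 and by conjugation regained between the rings. At the minimum the forecaster pictured chlorine and oxygen meeting on one face, with lone-pair repulsion pushing the rings well out of plane, yet short of perpendicular, as some conjugation persisted. The fused polycycle was judged remote, riding along while the pyran ring stayed put. The barrier was judged modest, like that of a biaryl with one ortho substituent, and lowered by the missing substituent on N7.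

Now I open the calculation. The potential stands in for ωB97M-V with def2-TZVPD. Which atoms pass which? At the transition state C9 faces C8 and N7 faces C2. How far does the axis swing? The twist about N3-C5 is about 60° before the turn, 0° in the transition structure and about 65° after the turn. The torsion angle C9-N3-C5-C2 is 180° in the transition state. What does the bond itself do? N3-C5 reads 1.42 Å at the saddle, against 1.41 Å before the turn and 1.41 Å after the turn. I check the hinge at N3. The angle N7-N3-C5 stays at 121° throughout. The contacts come next. At the transition state, where C9 meets C8, O4···H8 is down to 2.04 Å. Where N7 passes C2, the nearest approach is N7···Cl1 at 2.85 Å. I hold the start against the forecast. The forecast of 58° for the twist at the start was about 2° too narrow. The scale is gas-phase electronic energy, from the starting minimum, except where stated. How tall is the climb? I read a barrier of 8.7 kcal/mol in electronic energy. The path began from one initial conformer. I set that beside the forecast. The forecast of 4.8 kcal/mol for the barrier in electronic energy proved 3.9 kcal/mol too low. I also get a barrier of 9.7 kcal/mol in free energy at 298 K, low modes treated after Grimme. What about the ends? The end lies at 0.6 kcal/mol in electronic energy against the start, which counts as level. In free energy at 298 K the end lies at 0.8 kcal/mol against the start. A second flat form, C9 beside C2, was left out.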